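Which bonds have to be made and which broken in `C1CC1/[CH:9]=[CH:3]/[CH:5]=[CH2:6].COC(=O)C[CH:7]=[O:1]>>COC(=O)C[C@H:7]1[CH2:6][CH:5]=[CH:3][C@H:9](C2CC2)[O:1]1`? C6-C7 forms, and C9-O1 forms. The drawing shows no bond that breaks outright. C7-O1 drops to a single bond, C6-C5 drops to a single bond, C3-C9 drops to a single bond, and C5-C3 rises to a double bond. The three-membered ring stays on C9, and the chain with the ester group stays on C7. The product holds a ring of six atoms: O1, C7, C6, C5, C3 and C9.

The step drawn here, read from left to right, is a hetero-Diels-Alder reaction of a diene with a heterodienophile.

What has to be known before a barrier can mean anything? A sceptic begins with where the structures come from. The saddle point and the minima on both sides were optimised at B3LYP-D3(BJ)/def2-SVP in the gas phase. At that saddle point the reacting atoms C6, C7, O1, C9, C3 and C5 form a ring, and its shape is exo. Every other level here is a single point on those geometries. Two questions stay open. How high is the barrier at each level? And how far does each number lie from the one at the geometry's own level?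

What follows is electronic energy at B3LYP-D3(BJ)/def2-SVP in the gas phase, with each barrier counted from the separated molecules, wherever nothing else is named. The geometry's own level comes with a barrier that comes to 17.1 kcal/mol above the separated molecules, in electronic energy at B3LYP-D3(BJ)/def2-SVP in the gas phase. Can that number be taken on trust? One level cannot answer this, so the single points have to be asked in turn.

The calculation arrives at a barrier that comes to 25.2 kcal/mol above the separated molecules, in electronic energy at B3LYP/6-31G(d)//B3LYP-D3(BJ)/def2-SVP in the gas phase. The next single point returns a barrier that comes to 16.4 kcal/mol above the separated molecules, in electronic energy at B3LYP-D3(BJ)/6-31G(d)//B3LYP-D3(BJ)/def2-SVP in the gas phase. Three levels remain to be heard. One of them yields a barrier that comes to 18.6 kcal/mol above the separated molecules, in electronic energy at PBE0-D3(BJ)/def2-TZVP//B3LYP-D3(BJ)/def2-SVP in the gas phase. Then comes a barrier that comes to 23.6 kcal/mol above the separated molecules, in electronic energy at M06-2X/def2-TZVP//B3LYP-D3(BJ)/def2-SVP in the gas phase. The list closes with a barrier that comes to 22.7 kcal/mol above the separated molecules, in electronic energy at ωB97M-V/def2-TZVP//B3LYP-D3(BJ)/def2-SVP in the gas phase.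

The other end of the path deserves the same scrutiny: what lies between the two sides once the ring has closed? The geometry's own level has a -27.6 kcal/mol reaction energy between the separate, relaxed molecules of the two sides, in electronic energy at B3LYP-D3(BJ)/def2-SVP in the gas phase. In the same order as before, the single points start with a -19.2 kcal/mol reaction energy between the separate, relaxed molecules of the two sides, in electronic energy at B3LYP/6-31G(d)//B3LYP-D3(BJ)/def2-SVP in the gas phase. Next stands a -27.2 kcal/mol reaction energy between the separate, relaxed molecules of the two sides, in electronic energy at B3LYP-D3(BJ)/6-31G(d)//B3LYP-D3(BJ)/def2-SVP in the gas phase. The calculation continues with a -30.2 kcal/mol reaction energy between the separate, relaxed molecules of the two sides, in electronic energy at PBE0-D3(BJ)/def2-TZVP//B3LYP-D3(BJ)/def2-SVP in the gas phase. After that comes a -28.6 kcal/mol reaction energy between the separate, relaxed molecules of the two sides, in electronic energy at M06-2X/def2-TZVP//B3LYP-D3(BJ)/def2-SVP in the gas phase. The series ends on a -29.4 kcal/mol reaction energy between the separate, relaxed molecules of the two sides, in electronic energy at ωB97M-V/def2-TZVP//B3LYP-D3(BJ)/def2-SVP in the gas phase.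

That leaves the second question, and each level has to answer it for itself. What separates the barrier at the geometry's own level from the one at the opening single point? In electronic energy in the gas phase, the change from B3LYP-D3(BJ)/def2-SVP to B3LYP/6-31G(d)//B3LYP-D3(BJ)/def2-SVP raises the barrier, counted from the separated molecules, by 8.1 kcal/mol. And for the next single point? In electronic energy in the gas phase, the change from B3LYP-D3(BJ)/def2-SVP to B3LYP-D3(BJ)/6-31G(d)//B3LYP-D3(BJ)/def2-SVP moves the barrier, counted from the separated molecules, by 0.7 kcal/mol: the two values count as about the same. What of the three remaining levels, taken in the same order? In electronic energy in the gas phase, the change from B3LYP-D3(BJ)/def2-SVP to PBE0-D3(BJ)/def2-TZVP//B3LYP-D3(BJ)/def2-SVP raises the barrier, counted from the separated molecules, by 1.5 kcal/mol. The question goes to the next level. In electronic energy in the gas phase, the change from B3LYP-D3(BJ)/def2-SVP to M06-2X/def2-TZVP//B3LYP-D3(BJ)/def2-SVP raises the barrier, counted from the separated molecules, by 6.5 kcal/mol. One level is still unaccounted for. In electronic energy in the gas phase, the change from B3LYP-D3(BJ)/def2-SVP to ωB97M-V/def2-TZVP//B3LYP-D3(BJ)/def2-SVP raises the barrier, counted from the separated molecules, by 5.6 kcal/mol.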